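Every bond stays in place on both sides of this step, and the fused ring core stays whole. Both chlorophenyl rings stay attached too. Here is the molecule: `c1([c:6](-[c:2]2[n:7]c3c([n:9][c:8]2-[c:11]2[cH:4]ccc[c:3]2[Cl:5])c(ncn3)O)[cH:1]ccc1)Cl`. The moving part is the bond C8-C11, which joins the fused ring core to a chlorophenyl ring. What happens here is a rotation around the bond linking two aromatic rings, through the plane. I read the drawing again. Of the four atoms beside the axis, C2 bears an aryl ring, N9 is bare, C3 bears a chlorine and C4 bears a hydrogen. The energies and structures were produced by OrbMol v2, a neural network potential.

The forecaster saw only the drawing and the motion. It reasoned that in the flat form the chlorine on C3 would lie toward N9, where the absence of a hydrogen spared a severe contact and left a minor cost from lone pairs repelling one another. It judged the other side the dearer one, with H4 pressing into C2 and into the ipso carbon and face of the neighbouring chlorophenyl ring, much as in a crowded terphenyl. It added both penalties, as they struck at the same moment. It allowed some relief from opening angles at C8 and from bending out of the plane, and it credited the electron-poor ring with a little extra conjugation when flat, which offset only a small part. It settled on a moderate barrier and pictured the start as strongly twisted, with the aryl rings stacked obliquely against each other.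

Now I turn to the calculation. The potential mimics ωB97M-V with def2-TZVPD. I walk the path and read the geometry first. At the saddle point C2 faces C4 and N9 faces C3. The twist about C8-C11 reads 5° at the saddle point, against about 55° at the start and about 70° at the end. The dihedral angle C2-C8-C11-C3 is 174° at the saddle. I write down what I see. Where C2 passes C4, the nearest approach is C6···H4 at 2.17 Å. Where N9 passes C3, N9···Cl5 closes to 2.80 Å in the transition structure. I keep going. C8-C11 is 1.49 Å at the start, 1.50 Å at the saddle point and 1.49 Å at the end. C2-C6 turns as well on the way. I hold the forecast against the first angle. The guess of 55° for the twist at the start met the computed value. Then I take the energies. Gas-phase electronic energy is meant, counted from the starting form. The end minus the start comes to 0.2 kcal/mol, and the two count as level. The path demands a climb of 11.8 kcal/mol to the saddle point. The path began from a single starting conformer. On the barrier the forecaster gave 9.0 kcal/mol, which is 2.8 kcal/mol too low. One limit remains. A second flat form, C2 beside C3, was left out.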